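`[OH+]=C([CH:7]=[CH2:4])[C:2](C(F)(F)F)=[CH2:8]`

In this ring closure one bond has to be made and none is broken outright: C4-C8 forms, joining the two methylene ends of the cation `[CH2:4]=[CH:7]C(=[OH+])[C:2](=[CH2:8])C(F)(F)F`. C4-C7, C2-C8 and the carbon-oxygen bond each drop to a single bond, and the bond between C2 and the carbon bearing the oxygen rises to a double bond. The trifluoromethyl group stands on C2, and the carbon bearing the oxygen links C2 to C7. The formal positive charge sits on the oxygen in the drawn reactant and on C7 in the drawn product, `OC1=C(C(F)(F)F)CC[CH+]1`. That product holds a five-membered ring, with its hydroxyl group and its trifluoromethyl group on neighbouring ring carbons.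

How high is the saddle point on the way from one drawn structure to the other? And once a number stands for that height, what exactly does it refer to: which kind of energy, counted from which point, at which level of theory, in which medium? One saddle point can carry several barriers, all of them correct, so the convention has to be stated. Unless something else is named, an energy here is an electronic energy at ωB97M-V/def2-TZVP on geometries from B3LYP-D3(BJ)/def2-SVP in the gas phase, and a barrier is counted from the reactant at its lowest located minimum. For the closure of C4-C8, the calculation arrives at a 20.3 kcal/mol barrier in electronic energy above the reactant at its lowest located minimum at ωB97M-V/def2-TZVP//B3LYP-D3(BJ)/def2-SVP in the gas phase.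

How far does that number move when the geometries stay as they are and only the energy evaluation changes? On the geometries optimised at B3LYP-D3(BJ)/def2-SVP, the saddle point's and those of the minima on both sides, the barrier in electronic energy above the reactant at its lowest located minimum in the gas phase comes to 21.1 kcal/mol at B3LYP-D3(BJ)/def2-SVP, 20.4 kcal/mol at B3LYP-D3(BJ)/def2-TZVP, 20.7 kcal/mol at M06-2X/6-311+G(d,p), 21.2 kcal/mol at ωB97X-D/def2-SVP and 20.3 kcal/mol at ωB97M-V/def2-TZVP. Each alternative can also be read against the level that produced the geometries, a reference that differs from the convention stated above. In the first comparison, set against B3LYP-D3(BJ)/def2-SVP, B3LYP-D3(BJ)/def2-TZVP//B3LYP-D3(BJ)/def2-SVP moves the barrier, counted from the reactant at its lowest located minimum, by 0.7 kcal/mol, which counts as about the same, both in electronic energy in the gas phase. The second comparison brings in another method: set against B3LYP-D3(BJ)/def2-SVP, M06-2X/6-311+G(d,p)//B3LYP-D3(BJ)/def2-SVP moves the barrier, counted from the reactant at its lowest located minimum, by 0.5 kcal/mol, which counts as about the same, both in electronic energy in the gas phase. In the third, set against B3LYP-D3(BJ)/def2-SVP, ωB97X-D/def2-SVP//B3LYP-D3(BJ)/def2-SVP moves the barrier, counted from the reactant at its lowest located minimum, by 0.1 kcal/mol, which counts as about the same, both in electronic energy in the gas phase.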